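`C[N+:7](C)([O-:3])[CH2:9]/[CH:2]=[CH:6]/C1CC1>>C[N:7](C)[O:3][C@@H:6](C1CC1)[CH:2]=[CH2:9]`

`C[N+:7](C)([O-:3])[CH2:9]/[CH:2]=[CH:6]/c1ccccn1>>C[N:7](C)[O:3][C@H:6](c1ccccn1)[CH:2]=[CH2:9]`

One class holds both reactions shown: taken from left to right as drawn, either one is a [2,3]-Meisenheimer rearrangement of an allylic amine oxide.

Both reactions share one core of reacting atoms and differ outside it. On the left-hand side of each stands an allylic amine oxide: N7 carries two methyl groups, a formal positive charge, O3 with a formal negative charge, and the methylene carbon C9. C9 is joined to C2, which stands in a trans double bond to C6. On the right-hand side stands an uncharged molecule in which O3 links N7 to C6. C6 is a stereocentre there, bearing one hydrogen and C2, and C9 is the terminal methylene carbon of a vinyl group. The right-hand side has the new bond C6-O3, and C9-N7 is lost. C2-C9 rises to a double bond, and C6-C2 drops to a single bond. The one changed group sits on C6, an atom whose bonds change, on both sides of the arrow. In the cyclopropyl member it is a three-membered carbon ring, joined to C6 through one ring carbon. In the 2-pyridyl member it is a six-membered ring holding one nitrogen, joined to C6 through the ring carbon next to that nitrogen.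

Lower means further towards the negative; at 1.0 kcal/mol or less apart, two reaction energies are too close to call; right-hand side less left-hand side, taken between the reactant and the product, each at its lowest located minimum: that is either member's reaction energy; the four reaction energies are electronic energies, computed at B3LYP-D3(BJ)/def2-SVP; reactants and products keep their gas-phase structures, and the solvent model is applied to these in a single-point calculation.

The cyclopropyl member's reaction energy in the gas phase amounts to -14.2 kcal/mol, the 2-pyridyl member's to -12.0 kcal/mol, so that the cyclopropyl member lies 2.2 kcal/mol lower.

In a conductor-like polarizable continuum model of toluene the cyclopropyl member shows a reaction energy of -10.7 kcal/mol, the 2-pyridyl member one of -8.3 kcal/mol; the cyclopropyl member's reaction energy is the lower of the two, by 2.4 kcal/mol.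

The difference, the 2-pyridyl member's reaction energy less the cyclopropyl member's, is itself a reaction energy: that of a formal exchange, the 2-pyridyl member's reaction run forwards and the cyclopropyl member's run backwards.

As the medium changes, the cyclopropyl member's reaction energy shifts by +3.5 kcal/mol, the 2-pyridyl member's by +3.7 kcal/mol; the difference was +2.2 kcal/mol and becomes +2.4 kcal/mol: a change of 0.2 kcal/mol.

For this class the count runs over 128 pairs, which draw on 81 reactions: signs aside, the median is 3.6 kcal/mol for a reaction energy's shift and 0.4 kcal/mol for a difference's change, and 0.7 kcal/mol bounds the change in eight pairs out of ten; a lower member is named in the gas phase in 81 pairs; in the conductor-like model of toluene that member stays lower in 77, gives way in none, and the call is too close in 4; the pairs counted for the class include this pair.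

On a further pair from this class, the difference in the gas phase serves as the estimate in the conductor-like model of toluene, to within 0.7 kcal/mol eight times out of ten; of the 81 ranked pairs the ranking survives in 77; for a single reaction energy the median shift is 3.6 kcal/mol: at least twice a difference's 0.4 kcal/mol; the 0.7 kcal/mol reflects how the differences scatter, not how accurate the continuum model is.

Held against that rule, this pair's difference changes by 0.2 kcal/mol, within the rule's 0.7 kcal/mol; the cyclopropyl member stays the lower member, in the gas phase and in the conductor-like model of toluene.

How often such an estimate holds was counted on some computed cases of the class; for further cases it may hold less often.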